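`CC(=O)[CH:3]=[N+:1]=[N-:7].Clc1ccccc1C[C:5]#[CH:8]`

The carbon C3 carries one hydrogen and an acetyl group, and it is double-bonded to N1, which in turn is double-bonded to the terminal nitrogen N7. N1 bears the formal positive charge and N7 the formal negative one. In the other molecule, C5 and C8 are the two ends of a triple bond. C8 carries a hydrogen, and C5 carries a methylene group joined to a benzene ring, with a chlorine on the ring carbon beside the point of attachment.

What do these two molecules become? The step is drawn as `CC(=O)[CH:3]=[N+:1]=[N-:7].Clc1ccccc1C[C:5]#[CH:8]>>CC(=O)[C@H:3]1[N:1]=[N:7][C:5](Cc2ccccc2Cl)=[CH:8]1`.

The step drawn here, read from left to right, is a 1,3-dipolar cycloaddition of a diazo compound to an alkyne.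

Which bonds does the drawing change? C3-C8 forms and N7-C5 forms. C3-N1 drops to a single bond. C8-C5 is drawn triple on the left and double on the right. The product holds a five-membered ring.

How high is the barrier of this step, and how far does the number depend on the kind of energy quoted for one and the same saddle point? Both questions call for a convention. The setting, unless another is named: electronic energy, ωB97M-V/def2-TZVP//B3LYP-D3(BJ)/def2-SVP, the gas phase, with a barrier measured from the separated molecules. For this step the saddle point carries a barrier that comes to 18.3 kcal/mol in electronic energy above the separated molecules at ωB97M-V/def2-TZVP//B3LYP-D3(BJ)/def2-SVP in the gas phase.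

What happens once the vibrations enter at their zero point? The calculation places the step at a barrier that comes to 19.4 kcal/mol in electronic energy with zero-point energy above the separated molecules at ωB97M-V/def2-TZVP//B3LYP-D3(BJ)/def2-SVP in the gas phase.

And the enthalpy? The enthalpy of activation is the heat taken up at constant pressure in going from the separated molecules to the transition state. The same saddle point now stands at a barrier that comes to 19.0 kcal/mol in enthalpy above the separated molecules at ωB97M-V/def2-TZVP//B3LYP-D3(BJ)/def2-SVP in the gas phase. Seen as a shift, going from electronic energy to enthalpy at B3LYP-D3(BJ)/def2-SVP in the gas phase moves the barrier, counted from the separated molecules, by 0.7 kcal/mol: the two values count as about the same.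

Where does the free energy place it? Take the harmonic treatment of every mode, with a standard state given by pressure. The step then shows a barrier that comes to 32.1 kcal/mol in free energy (harmonic, 1 atm) above the separated molecules at ωB97M-V/def2-TZVP//B3LYP-D3(BJ)/def2-SVP in the gas phase. Expressed as a shift, going from electronic energy to free energy (harmonic, 1 atm) at B3LYP-D3(BJ)/def2-SVP in the gas phase raises the barrier, counted from the separated molecules, by 13.8 kcal/mol.

Does the treatment of the low modes matter? Under the Grimme scheme the saddle point has a barrier that comes to 33.4 kcal/mol in free energy (low modes after Grimme, 1 atm) above the separated molecules at ωB97M-V/def2-TZVP//B3LYP-D3(BJ)/def2-SVP in the gas phase.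

What remains is the standard state, now given by concentration. In the harmonic treatment the step shows a barrier that comes to 30.2 kcal/mol in free energy (harmonic, 1 M) above the separated molecules at ωB97M-V/def2-TZVP//B3LYP-D3(BJ)/def2-SVP in the gas phase. Under the Grimme scheme the same step shows a barrier that comes to 31.5 kcal/mol in free energy (low modes after Grimme, 1 M) above the separated molecules at ωB97M-V/def2-TZVP//B3LYP-D3(BJ)/def2-SVP in the gas phase.

Where does the step lead, once the ring stands?

The path shows a reaction energy that comes to -42.5 kcal/mol in electronic energy between the minima at the two ends of the path at B3LYP-D3(BJ)/def2-SVP in the gas phase.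

The step has a reaction energy that comes to -46.7 kcal/mol in electronic energy between the minima at the two ends of the path at ωB97M-V/def2-TZVP//B3LYP-D3(BJ)/def2-SVP in the gas phase.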